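`[H]/[N:1]=[N:7]\[C:6](=C)[C:8](C)=O`

I start with the ring of reacting atoms at the saddle point: four atoms, C6, N7, N1 and C8. Here is the step as drawn: `[H]/[N:1]=[N:7]\[C:6](=C)[C:8](C)=O>>C=[C:6]=[N:7][NH:1][C:8](C)=O`. I read the left side. C8 is a carbonyl carbon with a methyl group, and it is bonded to C6. C6 carries a methylene end and is bonded to N7. N7 is double-bonded to N1, and N1 carries the hydrogen. Now the right side. C8 is bonded to N1 and has lost its link to C6. The carbonyl carbon has moved from C6 to N1, with its methyl group and its oxygen. C8-N1 forms. C8-C6 breaks. C6-N7 rises to a double bond. N7-N1 drops to a single bond.

Which level do I stand on? The saddle point and the minima on both sides were optimised at B3LYP-D3(BJ)/def2-SVP. Every other level here is a single point on those structures. Three questions are open. How high is the barrier at the level of the optimisation? What do the other levels give for it? And what do they give for the reaction energy?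

The level is B3LYP-D3(BJ)/def2-SVP in the gas phase and the energies are given in electronic energy, unless something else is named; a barrier is counted from the minimum at the reactant end of the path. I begin with the level of the optimisation. The calculation finds a 75.8 kcal/mol barrier in electronic energy above the minimum at the reactant end of the path at B3LYP-D3(BJ)/def2-SVP in the gas phase. For the step as a whole, I write down a -14.3 kcal/mol reaction energy in electronic energy between the minima at the two ends of the path at B3LYP-D3(BJ)/def2-SVP in the gas phase.

Next I keep the structures and ask for the energies again. The saddle point now carries a 76.1 kcal/mol barrier in electronic energy above the minimum at the reactant end of the path at B3LYP/def2-SVP//B3LYP-D3(BJ)/def2-SVP in the gas phase. The step as a whole comes to a -15.9 kcal/mol reaction energy in electronic energy between the minima at the two ends of the path at B3LYP/def2-SVP//B3LYP-D3(BJ)/def2-SVP in the gas phase. I set this beside the level of the optimisation. Going from B3LYP-D3(BJ)/def2-SVP to B3LYP/def2-SVP//B3LYP-D3(BJ)/def2-SVP, in electronic energy in the gas phase, moves the barrier, counted from the minimum at the reactant end of the path, by 0.3 kcal/mol, which counts as about the same.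

Last comes one more single point on those structures. I write down a 77.9 kcal/mol barrier in electronic energy above the minimum at the reactant end of the path at ωB97M-V/def2-TZVP//B3LYP-D3(BJ)/def2-SVP in the gas phase. For the step as a whole, I note a -10.6 kcal/mol reaction energy in electronic energy between the minima at the two ends of the path at ωB97M-V/def2-TZVP//B3LYP-D3(BJ)/def2-SVP in the gas phase. One shift remains: going from B3LYP-D3(BJ)/def2-SVP to ωB97M-V/def2-TZVP//B3LYP-D3(BJ)/def2-SVP, in electronic energy in the gas phase, raises the barrier, counted from the minimum at the reactant end of the path, by 2.0 kcal/mol.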